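A: Two bonds change in `C(Cc1ccnc2c1cc(OC)cc2)[C@H]1OC[C@H]([N:3](Cc2c(cccc2)Cl)CCC[CH2:5][Br:4])CO1>>O1[C@H](CCc2c3cc(OC)ccc3ncc2)OC[C@H](C1)[N+:3]1([CH2:5]CCC1)Cc1c(cccc1)Cl.[Br-:4]`: N3-C5 forms and C5-Br4 breaks.

B: The step is a displacement of bromide by an amine of the same chain, which closes a ring.

A: The product holds a new saturated ring of five atoms.

B: What sits on the reacting atoms?

A: In the reactant, N3 carries three carbon groups: the chain that bears the bromine, a chlorobenzyl group, and a carbon of the ring with two oxygens. C5 is the methylene group at the tip of that chain, and it carries Br4. In the product, N3 has four bonds to carbon and a formal positive charge, and Br4 is bromide.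

B: How long is the bond that has to break in the reactant?

A: The reactant has C5-Br4 at 1.96 Å at the path's reactant end.

B: And how long are the two bonds at the transition state?

A: The calculation has 2.04 Å for N3-C5 and 2.53 Å for C5-Br4 at the saddle point. On the product side, the new bond appears as an N3-C5 distance of 1.53 Å at the path's product end.

B: How strongly are N3 and C5 bonded at the transition state, and C5 and Br4?

A: Note that GFN2-xTB supplied the bond orders, of Wiberg's kind. The saddle point shows N3-C5 with a bond order of 0.34 at the saddle, beside C5-Br4 with a bond order of 0.53.

B: How high is the barrier?

A: Energies and geometries stem from a neural network potential, OrbMol v2. For the energies, the measure is gas-phase free energy (Grimme's treatment of low modes, at 298 K and 1 atm), from the starting minimum, unless said otherwise. The climb comes out as a barrier of 27.9 kcal/mol. The barrier is that of a single initial conformer.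

B: And what energy separates reactant and product?

A: The step has a reaction energy of 6.6 kcal/mol, between the two end minima, with the products still together as an ion pair. The potential was built to copy ωB97M-V with def2-TZVPD. The reaction energy is uphill only because nothing solvates the ions in the gas phase: in a polar solvent such a ring closure runs downhill, to the ammonium salt.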